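Let us take this case from the side of somebody who has no numbers. What could the forecaster see? The drawn structures, the bonds that change, and the question asked. What could it see of the calculation's results? Nothing at all.

Here is the reaction as drawn: `[H]/N=[C:5](/[NH2:1])[C:9](N)(N)O>>N[CH:9](N)O.N=[C:5]=[NH:1]`. Read it with me. In the reactant, N1 carries H1 and is bonded to C5, and C5 is bonded to C9, a carbon that bears two amino groups and a hydroxyl group. In the products, the former H1 sits on C9, and C5 belongs to a separate molecule. So C9-H1 forms, N1-H1 breaks and C9-C5 breaks. How many atoms make up the ring of reacting atoms? Four: N1, C5, C9 and H1.

Now the reasoning from the structures alone. The forecaster reasoned that a ring of four atoms would push the moving hydrogen off the line of both partner bonds, and it expected this to make the step costly. The forecaster pictured carbanion-like character on C9, and it thought the three heteroatom substituents would give that carbon scant conjugative help. The forecaster judged that the amidine side should be favourable. It therefore expected a barrier above that of a polar addition but below that of a plain homolysis. On the hydrogen, the forecaster thought it would sit roughly between the two partners, with the bond to nitrogen expected to be stretched somewhat less than the new bond to carbon. The forecaster argued that the carbon-carbon scission should be the harder part of the step. On the look of the transition state, the forecaster concluded that it would be central.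

What does the geometry look like? The calculation gives C9-H1 at 1.52 Å and N1-H1 at 1.22 Å and C9-C5 at 2.25 Å at the transition state. To go beyond distances you need a convention: by bond order is meant the Wiberg bond order in the IAO basis, by charge the IAO charge, at B3LYP-D3(BJ)/def2-SVP on the data set's geometries. How far has each bond changed? On the hydrogen's two bonds: C9-H1 has made 30% of its change in bond order at the transition state, and N1-H1 has made 48% of its change in bond order. On the carbon-carbon bond: C9-C5 has made 72% of its change in bond order. Over the set, the three forming and breaking bonds have made 50% of their change in bond order on average.

How high is the saddle point? Before any energy, the convention: the level is B3LYP-D3/TZVP in the gas phase and the energies are given in electronic energy, unless something else is named; a barrier is counted from the reactant as the data set optimised it on its own. The energies are the RGD1 data set's own, at B3LYP-D3/TZVP; the set assigned the saddle point to this reaction with a trained classifier and reports no path followed from it at a DFT level; bond orders and charges are ours, at B3LYP-D3(BJ)/def2-SVP on the data set's geometries. The calculation gives a 96.0 kcal/mol barrier in electronic energy at B3LYP-D3/TZVP in the gas phase (above the reactant as the data set optimised it on its own). For the two sides it gives a 23.8 kcal/mol reaction energy in electronic energy at B3LYP-D3/TZVP in the gas phase (between the molecules of the two sides, each as the data set optimised it on its own). For the way back it gives a reverse barrier in electronic energy at B3LYP-D3/TZVP in the gas phase (above the separate products, each as the data set optimised it on its own) that comes to 72.2 kcal/mol.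

Now go through the items one at a time. On the barrier: the blind forecast of 47.0 kcal/mol for the barrier in electronic energy at B3LYP-D3/TZVP in the gas phase (above the reactant as the data set optimised it on its own) came out 49.0 kcal/mol too low. On the new bond to carbon: the blind forecast of 1.45 Å for C9-H1 at the transition state came out 0.07 Å too short, which counts as a hit. On the bond to nitrogen: the forecast of 1.30 Å for N1-H1 came out 0.08 Å too long, which counts as a hit. On the position of the saddle point: the blind forecast that the transition state would be central holds: this is a central transition state.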